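What could the forecaster see, and what was hidden from it? It saw the reactant `[H]/N=[C:8](\[N:3]=[CH:1]/C)[O:2]C` and the product `C[O:2][CH:1](C)[N:3]=[C:8]=N`, the bonds that change, and the method by name. It saw no energy, no length and no bond order. Everything beyond the drawings had to be reasoned out.

The drawings themselves say this. The methoxy oxygen O2 sits on C8 in the reactant and on C1 in the product. C8 and C1 are both joined to N3. C1-O2 forms and C8-O2 breaks. The reacting atoms O2, C8, N3 and C1 have to close a ring of four atoms at the transition state.

How does one get from there to a barrier? The forecaster reasoned that the lone pairs on O2 could feed the new bond while, as it mistakenly supposed, the electrons of the old bond go into the growing cumulene (they would in fact stay on O2 as a lone pair). It expected this to relax the orbital constraints of a shift across three atoms. The forecaster thought that N3 and the outer imino nitrogen would steady positive charge building on C8 as the oxygen leaves. Against that, the forecaster argued that the four-membered arrangement, the loss of conjugation and the stretching of a strong carbon-oxygen bond should keep the barrier high.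

What of the geometry? The forecaster pictured the oxygen swinging across a shallow arc, so that both partial bonds would be long at the crossing. It expected the forming bond to be the longer of the two. The transition state should, in the forecaster's view, be central on the path.

Now to the calculation, one question after the other. What has to be known about the path as a whole? The path runs in one stage.

How long is the forming bond at the saddle point? The optimised structure has a C1-O2 distance of 1.81 Å at the transition state, to be set beside a C1-O2 distance of 1.41 Å at the product end of the path. The blind forecast of 1.95 Å for C1-O2 at the transition state is 0.14 Å longer than the calculated value and counts as a hit.

And the bond that has to go? It starts from a C8-O2 distance of 1.35 Å at the reactant end of the path, and the saddle point shows a C8-O2 distance of 1.53 Å at the transition state. For this second distance, the forecast of 1.85 Å for C8-O2 is 0.32 Å longer than the calculated value.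

Lengths alone do not say how much bonding is left, and a measure has to be named: the charges are IAO charges and the bond orders are of Wiberg's kind, in the IAO basis, at B3LYP-D3(BJ)/def2-SVP. By that measure the calculation finds a C1-O2 bond order of 0.49 at the transition state and a C8-O2 bond order of 0.73. The two bonds to N3 take part as well, with a C1-N3 bond order of 1.25 and a C8-N3 bond order of 1.35. How far along is each change? C1-O2 stands at 50% of its change in bond order, and C8-O2 stands at 30% of its change in bond order. Averaging is done for us: on average the two forming and breaking bonds stand at 40% of their change in bond order. The same analysis assigns a synchronicity of 0.76 at the transition state. On where the saddle point lies along the path, the blind forecast that the transition state would be central holds: the transition state is central.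

Does charge move on the attacked carbon? The analysis puts 0.08 e on C1 at the reactant end of the path and 0.26 e on C1 at the transition state.

Last comes the energy, and here the convention must be fixed: barriers are counted from the minimum at the reactant end of the path; unless something else is named they are given in electronic energy, in the gas phase, at ωB97M-V/def2-TZVP//B3LYP-D3(BJ)/def2-SVP. What separates the two ends? In the calculation it is a reaction energy in electronic energy between the minima at the two ends of the path at ωB97M-V/def2-TZVP//B3LYP-D3(BJ)/def2-SVP in the gas phase that comes to 7.5 kcal/mol. How high is the climb to the four-membered ring? The computed path has a barrier in electronic energy above the minimum at the reactant end of the path at ωB97M-V/def2-TZVP//B3LYP-D3(BJ)/def2-SVP in the gas phase that comes to 51.4 kcal/mol. As to that height, the blind forecast of 38.0 kcal/mol for the barrier in electronic energy above the minimum at the reactant end of the path at ωB97M-V/def2-TZVP//B3LYP-D3(BJ)/def2-SVP in the gas phase lies 13.4 kcal/mol under the calculated value.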